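`C1CC([NH2+:7][BH3-:6])C1.C[C:3](C(F)(F)F)=[O:5]>>C1CC([NH:7][BH2:6])C1.C[C@H:3](C(F)(F)F)[OH:5]`

`CC(C)(C)[NH2+:7][BH3-:6].C[C:3](C(F)(F)F)=[O:5]>>CC(C)(C)[NH:7][BH2:6].C[C@@H:3](C(F)(F)F)[OH:5]`

Taken from left to right as drawn, the one reaction is a transfer of two hydrogens from an amine borane to a carbonyl group and so is the other.

The cyclobutyl member and the tert-butyl member have the same carbonyl compound on the left-hand side, `C[C:3](C(F)(F)F)=[O:5]`: C3 carries a methyl group and a trifluoromethyl group and is double-bonded to O5. Beside it in each reaction stands an amine borane, drawn with a plus charge on N7 and a minus charge on B6. N7 is bonded to B6 and carries two hydrogens, H7 among them, and B6 carries three, H6 among them. The right-hand side of each reaction holds two uncharged molecules: an alcohol built on C3 and O5, and a boron-nitrogen compound in which N7 carries one hydrogen and B6 carries two. The right-hand side has the bonds H7-O5 and H6-C3, which the left-hand side lacks. H7-N7 and B6-H6 are gone, and C3-O5 drops to a single bond.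

The one group that changes is the group on N7: a ring of four carbons in the cyclobutyl member, and a carbon bearing three methyl groups in the tert-butyl member. On both sides of each reaction it sits directly on N7, an atom whose bonds change, and next to B6. C3 and O5 stand in the other molecule on each side.

Both reaction energies are defined alike: the difference between the separate, relaxed molecules of the two sides, with the left-hand side subtracted; in the solvent model no structure is relaxed again: reactants and products stand as optimised in the gas phase; two reaction energies within 1.0 kcal/mol of each other are too close to call; otherwise the more negative one is named as the lower; neither the kind of energy nor the level changes: each number is an electronic reaction energy at B3LYP-D3(BJ)/def2-SVP.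

The cyclobutyl member's reaction energy in the gas phase amounts to -26.4 kcal/mol, the tert-butyl member's to -25.0 kcal/mol; the cyclobutyl member's reaction energy is the lower of the two, by 1.4 kcal/mol.

For the reaction energy in a conductor-like polarizable continuum model of acetonitrile the calculation returns -17.9 kcal/mol for the cyclobutyl member and -17.1 kcal/mol for the tert-butyl member; with a difference of 0.8 kcal/mol no lower member is named.

The tert-butyl member's reaction energy less the cyclobutyl member's equals the energy of an exchange on paper, in which the tert-butyl member's reaction runs forwards and the cyclobutyl member's backwards.

The shifts from the gas phase to the conductor-like model of acetonitrile are +8.5 kcal/mol (the cyclobutyl member) and +7.9 kcal/mol (the tert-butyl member); that takes the difference from +1.4 kcal/mol to +0.8 kcal/mol: a change of 0.6 kcal/mol.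

For this class the count runs over 271 pairs, which draw on 249 reactions: one reaction energy shifts by 10.4 kcal/mol and a pair's difference by 0.6 kcal/mol (median sizes); in eight pairs out of ten the difference changes by 1.3 kcal/mol at most; a lower member can be named in the gas phase in 198 pairs: in the conductor-like model of acetonitrile the same member is lower in 183, the other in 1, and the call is too close in 14; this pair is part of that count.

Given a further pair from this class, take the difference as it stands in the gas phase and use that value in the conductor-like model of acetonitrile: eight pairs out of ten stay within 1.3 kcal/mol; of the 198 ranked pairs the ranking survives in 183; the 0.6 kcal/mol of a difference compares with 10.4 kcal/mol for a reaction energy on its own: at least double; the 1.3 kcal/mol reflects how the differences scatter, not how accurate the continuum model is.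

For this pair the rule is off by 0.6 kcal/mol, a miss within the 1.3 kcal/mol that covers eight pairs in ten; the cyclobutyl member lies lower in the gas phase, while in the conductor-like model of acetonitrile no lower member can be named.

How often such an estimate holds was counted on some computed cases of the class; for further cases it may hold less often.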